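Exam question: for the step `[N-:3]=[N+:1]=[O:2].N#CCOC(=O)[CH:8]=[CH2:9]>>N#CCOC(=O)[C@@H:8]1[N:3]=[N:1][O:2][CH2:9]1`, what changes between the two sides, and how does this step stand in its class?

O2-C9 and N3-C8 have to be made, and no pair of bonded atoms comes apart: O2-N1 drops to a single bond, and C9-C8 drops to a single bond. The step drawn here, read from left to right, is a 1,3-dipolar cycloaddition of nitrous oxide to an alkene. On the left stands nitrous oxide, `[N-:3]=[N+:1]=[O:2]`, a chain of three atoms with N1 at its centre, N3 at one end and O2 at the other. N3 carries the formal negative charge and N1 the formal positive charge. Its partner is cyanomethyl acrylate, `[CH2:9]=[CH:8]C(=O)OCC#N`, whose double bond joins C8 to C9. C8 carries one hydrogen and the ester group, whose carbonyl carbon is bonded directly to C8 and whose single-bonded oxygen bears a methylene group with a cyano group on it. C9 is a methylene end with two hydrogens. On the right stands one molecule, `N#CCOC(=O)[C@H:8]1[CH2:9][O:2][N:1]=[N:3]1`, a five-membered ring of C8, N3, N1, O2 and C9 that carries no formal charges. C8, with four different substituents, is a stereocentre drawn in one configuration.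

The energies are electronic, in the gas phase; each reaction energy is taken between the separate, relaxed molecules of the two sides; one set of geometries, optimised at B3LYP-D3(BJ)/def2-SVP, serves both levels. This step's reaction energy reads -2.1 kcal/mol at B3LYP-D3(BJ)/def2-SVP and -6.7 kcal/mol at ωB97M-V/def2-TZVP; that is a shift of -4.6 kcal/mol. For this class (152 counted steps), the shift has its median at -5.0 kcal/mol; -6.2 kcal/mol to -3.9 kcal/mol holds eight of ten; this step, one of those counted, lies inside that span. On a further step of the class, take 5.0 kcal/mol off the value at B3LYP-D3(BJ)/def2-SVP, and the result estimates that step's reaction energy at ωB97M-V/def2-TZVP, usually to within 1.2 kcal/mol, that span's farthest reach from its median; it is the shift's spread that the margin measures: how near either level comes to the true value is another matter. Applied to this step, the rule turns -2.1 kcal/mol into -7.1 kcal/mol (less 5.0 kcal/mol), where ωB97M-V/def2-TZVP gives -6.7 kcal/mol, 0.4 kcal/mol away, inside the margin.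

How often such an estimate holds was counted on some computed cases of the class; for further cases it may hold less often.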